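`C[N+:4]([C-:5](Oc1ccccc1)[CH:8]=[CH2:7])=[CH2:6]>>C[N:4]1[C:5](Oc2ccccc2)=[CH:8][CH2:7][CH2:6]1`

`C[N+:4]([C-:5](c1ccccc1F)[CH:8]=[CH2:7])=[CH2:6]>>C[N:4]1[C:5](c2ccccc2F)=[CH:8][CH2:7][CH2:6]1`

The pair shown is made of two reactions of a single class: each time, from left to right as drawn, a 1,5-electrocyclisation of a C-vinyl azomethine ylide.

Both reactions share one reacting framework. On the left-hand side, N4 carries a formal positive charge and a double bond to the methylene carbon C6, while the neighbouring C5 carries a formal negative charge and the vinyl unit C8-C7. The right-hand side of each reaction is a neutral molecule with a five-membered ring. C6-C7 is the new bond, absent on the left-hand side, and it closes that ring. N4-C6 drops to a single bond, as does C8-C7, so those two double bonds are gone. C5-C8 rises to a double bond. The two formal charges are gone as well.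

The one group that is changed sits on C5. In the phenoxy member, a phenyl ring is joined to C5 through an oxygen atom. In the 2-fluorophenyl member, a ring carbon is bonded directly to C5, and the fluorine stands on the ring position neighbouring that carbon. On the left-hand side of each reaction, the group is on the formally negative carbon. On the right-hand side, it is on the ring carbon C5, at one end of the C5-C8 double bond and next to N4. On both sides, C6 and C7 each lie two bonds from C5.

Two reaction energies within 1.0 kcal/mol of each other are too close to call; otherwise the more negative one is named as the lower; what is compared throughout is the electronic reaction energy in the gas phase; for both members the reaction energy is taken between the reactant and the product, each at its lowest located minimum, right-hand side less left-hand side; the structures of reactants and products were optimised once, at B3LYP-D3(BJ)/def2-SVP, and both levels use them.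

The phenoxy member's reaction energy at B3LYP/def2-SVP amounts to -38.9 kcal/mol, the 2-fluorophenyl member's to -37.4 kcal/mol: the phenoxy member is lower in reaction energy by 1.5 kcal/mol.

At B3LYP-D3(BJ)/def2-SVP, -37.8 kcal/mol is computed as the reaction energy of the phenoxy member, -36.6 kcal/mol as that of the 2-fluorophenyl member: the phenoxy member is lower in reaction energy by 1.2 kcal/mol.

On paper, the 2-fluorophenyl member's reaction forwards and the phenoxy member's backwards add up to an exchange, whose energy is the 2-fluorophenyl member's reaction energy less the phenoxy member's.

Putting B3LYP-D3(BJ)/def2-SVP in place of B3LYP/def2-SVP shifts the phenoxy member's reaction energy by +1.1 kcal/mol and the 2-fluorophenyl member's by +0.8 kcal/mol; the difference was +1.5 kcal/mol and becomes +1.2 kcal/mol: a change of 0.3 kcal/mol.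

For this class the count runs over 154 pairs, which draw on 112 reactions: a pair's difference changes by a median of 0.2 kcal/mol, against 0.6 kcal/mol for a reaction energy alone, both as sizes; in eight pairs out of ten the change is 0.8 kcal/mol or less; 129 pairs can be ranked at B3LYP/def2-SVP, and at B3LYP-D3(BJ)/def2-SVP the ranking is unchanged in 126, reversed in none and lost, as too close, in 3; this pair is one of the pairs counted for the class.

On a further pair from this class, the difference at B3LYP-D3(BJ)/def2-SVP can be put equal to the one at B3LYP/def2-SVP, a rule that is off by 0.8 kcal/mol or less eight times out of ten; in 126 of the 129 ranked pairs the lower member stays the same; for a single reaction energy the median shift is 0.6 kcal/mol: at least twice a difference's 0.2 kcal/mol; the counts compare one setting with the other and give no verdict on either level.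

This pair's own difference changes by 0.3 kcal/mol between the two settings, within the rule's 0.8 kcal/mol; at B3LYP/def2-SVP as at B3LYP-D3(BJ)/def2-SVP, the lower reaction energy belongs to the phenoxy member.

How often such an estimate holds was counted on some computed cases of the class; for further cases it may hold less often.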